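The question: which bonds does the step `CC(=O)[C:3]#[N+:1][O-:5].c1cc([CH:9]=[CH2:8])co1>>CC(=O)[C:3]1=[N:1][O:5][C@@H:9](c2ccoc2)[CH2:8]1` make, and what sits at its reacting atoms?

An acetyl group sits on C3 of `CC(=O)C#[N+][O-]`, and a furan ring, bonded through a beta carbon, sits on C9 of `[CH2:8]=[CH:9]c1ccoc1`. C8 is the methylene end of that alkene and bears two hydrogens. As drawn, from left to right, this step is a 1,3-dipolar cycloaddition of a nitrile oxide to an alkene.

In the nitrile oxide, C3 is triply bonded to N1, which bears a formal positive charge, and N1 is singly bonded to O5, which bears a formal negative charge. In the alkene, a double bond joins C8 to C9, which bears one hydrogen besides the furan ring. The product side shows one molecule, `CC(=O)[C:3]1=[N:1][O:5][C@@H:9](c2ccoc2)[CH2:8]1`, a dihydroisoxazole. Two new bonds form, C3-C8 and O5-C9, and no bond is gone from the drawing. C8-C9 drops to a single bond, and C3-N1 is drawn as a double bond in the product. N1 and O5 are neutral as drawn. The new ring has five atoms: C3, N1, O5, C9 and C8. C9 bears O5, C8, the furan ring and one hydrogen, and it is a stereocentre, drawn with one configuration.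

The geometries come from B3LYP-D3(BJ)/def2-SVP and stay the same at both levels; the energies are electronic, in the gas phase; by reaction energy is meant the difference between the separate, relaxed molecules of the two sides. At M06-2X/def2-TZVP this step's reaction energy is -49.3 kcal/mol; at ωB97M-V/def2-TZVP it is -52.8 kcal/mol; that is a shift of -3.5 kcal/mol. Within the class, over 1,539 counted steps, shifts run from -5.1 kcal/mol to -3.3 kcal/mol in eight cases of ten, with a median of -4.3 kcal/mol; among those counted, this step lies inside that span. As to a further step of the class, take 4.3 kcal/mol off the value at M06-2X/def2-TZVP, and the result estimates that step's reaction energy at ωB97M-V/def2-TZVP, usually to within 1.0 kcal/mol, as far as that span reaches from the median; what the margin covers is the shift's spread among the counted steps, not the error of either level. For this step the rule yields -49.3 kcal/mol less 4.3 kcal/mol, that is -53.6 kcal/mol, against -52.8 kcal/mol at ωB97M-V/def2-TZVP, a gap of 0.8 kcal/mol, inside the margin.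

How often such an estimate holds was counted on some computed cases of the class; for further cases it may hold less often.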